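`COC(=O)O[C:2]1=[CH:6][CH2:5][CH:1]=[C:4](C)[CH2:3]1`

H5-H3 has to be made, and H5-C5 and C3-H3 have to be broken, in `COC(=O)O[C:2]1=[CH:6][CH2:5][CH:1]=[C:4](C)[CH2:3]1>>COC(=O)O[c:2]1[cH:6][cH:5][cH:1][c:4](C)[cH:3]1.[H][H]`. The step drawn here, read from left to right, is a loss of dihydrogen from a cyclohexa-1,4-diene to an arene.

What is the molecule on the left? It is `COC(=O)O[C:2]1=[CH:6][CH2:5][CH:1]=[C:4](C)[CH2:3]1`, a six-membered carbon ring with C5 and C3 as its two methylene carbons. Each of these bears two hydrogens on this side, and H5 and H3 are one from each.

What sits next to the reacting carbons? C5 lies between C6 and C1, and each of those two ring carbons bears one hydrogen. C3 lies between C2 and C4. C2 carries the oxygen of a methyl carbonate group, and C4 carries a methyl group.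

What stands on the right? There are two molecules: the arene `COC(=O)O[c:2]1[cH:6][cH:5][cH:1][c:4](C)[cH:3]1`, which is meta-tolyl methyl carbonate, and dihydrogen, made of H5 and H3. In the arene, C5 and C3 each bear one hydrogen.

Which ring bonds are redrawn? C5-C6, C5-C1, C2-C3 and C3-C4 are drawn single on the left, and each gains double-bond character in the arene. C6-C2 and C4-C1 are drawn double on the left, and on the right they are bonds of the arene ring.

All energies are electronic energies in the gas phase; each reaction energy is taken between the separate, relaxed molecules of the two sides; both levels are run on one set of geometries, from B3LYP-D3(BJ)/def2-SVP.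

This step's reaction energy is 1.5 kcal/mol at B3LYP-D3(BJ)/def2-SVP and 4.6 kcal/mol at ωB97M-V/def2-TZVP: a shift of +3.1 kcal/mol.

Among the 117 steps counted for this class, the same change of level shifts the reaction energy by +2.7 kcal/mol in the median, by +2.3 kcal/mol to +3.5 kcal/mol in eight of ten; among those counted, this step lies inside that span.

For a further step in this class, the class's rule gives that step's reaction energy at ωB97M-V/def2-TZVP as the one at B3LYP-D3(BJ)/def2-SVP plus 2.7 kcal/mol, with a margin of 0.8 kcal/mol, that span's farthest reach from its median; the margin is on the shift between the two levels alone, not on how accurate either level is.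

Worked on this step, 1.5 kcal/mol plus 2.7 kcal/mol makes 4.2 kcal/mol; at ωB97M-V/def2-TZVP the calculation gives 4.6 kcal/mol; the difference, 0.4 kcal/mol, is inside the margin.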